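In the reactant `C[Si](C)(C)[C@H:7]([CH:1]=[CH2:5])[O:3][C:2]#[N:6]` the carbon C7 bears three groups that matter: a trimethylsilyl group, the vinyl group made of C1 and C5, and the oxygen O3 of a cyanate group, in which O3 is joined to C2 and C2 to the terminal nitrogen N6. C5 is an unsubstituted methylene end. In the product `C[Si](C)(C)/[CH:7]=[CH:1]\[CH2:5][N:6]=[C:2]=[O:3]` the silyl group stands on a vinylic carbon, and C5 carries an isocyanate group through N6. Reading one structure against the other, N6-C5 forms and O3-C7 breaks. C7-C1 and O3-C2 rise to double bonds while C1-C5 drops to a single bond and C2-N6 drops from a triple to a double bond. At the transition state the reacting atoms form a ring of six atoms.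

How high should the climb be? The forecaster reasoned that the cyanate nitrogen would attack the open terminal carbon with ease. It reasoned that the bond from oxygen to the silyl-bearing carbon would be weak and polarised. The silyl group was expected to steady positive character arising on that carbon as the oxygen departs. The barrier was therefore expected to lie below that of the related shifts between two oxygens or two carbons. For the reaction energy, the forecaster argued that the isocyanate group should be the more stable arrangement of the three atoms. An internal, silyl-substituted double bond was expected to add further stabilisation, and its cis arrangement was expected to cost little.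

Before any energy is quoted, its convention has to be fixed: the level is ωB97M-V/def2-TZVP//B3LYP-D3(BJ)/def2-SVP in the gas phase and the energies are given in electronic energy, unless something else is named; a barrier is counted from the reactant at its lowest located minimum. Under this convention the saddle point lies at a barrier of 17.4 kcal/mol in electronic energy above the reactant at its lowest located minimum at ωB97M-V/def2-TZVP//B3LYP-D3(BJ)/def2-SVP in the gas phase. Concerning this height, the blind forecast of 23.0 kcal/mol for the barrier in electronic energy above the reactant at its lowest located minimum at ωB97M-V/def2-TZVP//B3LYP-D3(BJ)/def2-SVP in the gas phase came out 5.6 kcal/mol too high. Across the whole step the calculation finds a reaction energy of -26.9 kcal/mol in electronic energy between the separate, relaxed molecules of the two sides at ωB97M-V/def2-TZVP//B3LYP-D3(BJ)/def2-SVP in the gas phase. The blind forecast of -21.0 kcal/mol for the reaction energy in electronic energy between the separate, relaxed molecules of the two sides at ωB97M-V/def2-TZVP//B3LYP-D3(BJ)/def2-SVP in the gas phase came out 5.9 kcal/mol too high.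

The same saddle point can be counted from another starting point. Following the path back from it leads to a minimum of its own, which yields a barrier of 17.0 kcal/mol in electronic energy above the minimum at the reactant end of the path at ωB97M-V/def2-TZVP//B3LYP-D3(BJ)/def2-SVP in the gas phase.

The level of theory is the other variable, the geometries being kept. Side by side, the barrier in electronic energy above the reactant at its lowest located minimum in the gas phase, always with the saddle point and the minima on both sides as optimised at B3LYP-D3(BJ)/def2-SVP, comes to 12.3 kcal/mol at B3LYP-D3(BJ)/def2-SVP, 14.3 kcal/mol at B3LYP/6-31G(d), 10.9 kcal/mol at B3LYP-D3(BJ)/6-31G(d), 10.7 kcal/mol at B3LYP-D3(BJ)/def2-TZVP and 17.4 kcal/mol at ωB97M-V/def2-TZVP. Each of the three remaining levels can be referred to that of the geometry. Set against B3LYP-D3(BJ)/def2-SVP, B3LYP/6-31G(d)//B3LYP-D3(BJ)/def2-SVP raises the barrier, counted from the reactant at its lowest located minimum, by 2.0 kcal/mol, both in electronic energy in the gas phase. With the dispersion-corrected form of that functional in the same basis, set against B3LYP-D3(BJ)/def2-SVP, B3LYP-D3(BJ)/6-31G(d)//B3LYP-D3(BJ)/def2-SVP lowers the barrier, counted from the reactant at its lowest located minimum, by 1.4 kcal/mol, both in electronic energy in the gas phase. Set against B3LYP-D3(BJ)/def2-SVP, B3LYP-D3(BJ)/def2-TZVP//B3LYP-D3(BJ)/def2-SVP lowers the barrier, counted from the reactant at its lowest located minimum, by 1.6 kcal/mol, both in electronic energy in the gas phase.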